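`F/[CH:8]=[CH:3]/[CH:5]=[CH2:2].COC(=O)[C:7](Br)=[CH2:9]`

This case turns on one position, the group on C7, and four groups are tried there: bromo, fluoro, hydroxymethyl and chloro. The four alkenes are `C=C(Br)C(=O)OC`, `C=C(F)C(=O)OC`, `C=C(CO)C(=O)OC` and `C=C(Cl)C(=O)OC`, in that order, and each meets the same diene, `C=C/C=C/F`. The bromo member is written with its labels as `F/[CH:8]=[CH:3]/[CH:5]=[CH2:2].COC(=O)[C:7](Br)=[CH2:9]>>COC(=O)[C@@:7]1(Br)[C@@H:8](F)[CH:3]=[CH:5][CH2:2][CH2:9]1`, and the other three carry the same labels on the reacting atoms.

All four members share one bond change. Two bonds form, C2-C9 and C8-C7, and the reacting atoms make a ring of six atoms at the transition state. Within the diene, C5-C3 rises to a double bond, while C2-C5 and C3-C8 each drop to a single bond. In the alkene, C9-C7 drops to a single bond. C2 and C9 are the two unsubstituted methylene ends. C8 bears the fluorine of the diene, and C7 bears the ester group as well as the group that varies. The variation therefore stands directly on a reacting atom, at one end of the C8-C7 bond.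

As drawn, the members fall into two groups. The bromo, fluoro and chloro members put a halogen atom straight on C7. The hydroxymethyl member puts a carbon there, with its oxygen one atom further out. Several questions are open. How high is the climb in each member? Which other quantity changes from member to member along with it? How far has each new bond come at the transition state? The discussion can speak only for these four computed reactions.

The energies come first, and unless something else is named, an energy here is an electronic energy at ωB97M-V/def2-TZVP on geometries from B3LYP-D3(BJ)/def2-SVP in the gas phase, and a barrier is counted from the separated molecules. Take the bromo and fluoro members: the barrier in electronic energy above the separated molecules at ωB97M-V/def2-TZVP//B3LYP-D3(BJ)/def2-SVP in the gas phase for the fluoro member, 18.7 kcal/mol, is higher than that for the bromo member, 15.9 kcal/mol. Beside them stand the two remaining members: the barrier in electronic energy above the separated molecules at ωB97M-V/def2-TZVP//B3LYP-D3(BJ)/def2-SVP in the gas phase for the hydroxymethyl member, 17.0 kcal/mol, and that for the chloro member, 16.4 kcal/mol, are about the same. The calculation gives a range of 2.8 kcal/mol between the lowest and the highest value of the barrier in electronic energy above the separated molecules at ωB97M-V/def2-TZVP//B3LYP-D3(BJ)/def2-SVP in the gas phase in the series.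

The first quantity to set beside these barriers is the reaction energy. Ring closure in the bromo member carries a reaction energy for the bromo member of -50.4 kcal/mol in electronic energy between the separate, relaxed molecules of the two sides at ωB97M-V/def2-TZVP//B3LYP-D3(BJ)/def2-SVP in the gas phase. The fluoro member comes with a reaction energy for the fluoro member of -48.6 kcal/mol in electronic energy between the separate, relaxed molecules of the two sides at ωB97M-V/def2-TZVP//B3LYP-D3(BJ)/def2-SVP in the gas phase. For the hydroxymethyl member, the one with carbon on C7, the calculation has a reaction energy for the hydroxymethyl member of -46.2 kcal/mol in electronic energy between the separate, relaxed molecules of the two sides at ωB97M-V/def2-TZVP//B3LYP-D3(BJ)/def2-SVP in the gas phase. The chloro member closes its ring with a reaction energy for the chloro member of -49.5 kcal/mol in electronic energy between the separate, relaxed molecules of the two sides at ωB97M-V/def2-TZVP//B3LYP-D3(BJ)/def2-SVP in the gas phase. Does the reaction energy go along with the barrier here?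

Among the four members, in two of the three pairs that differ in both, the lower barrier in electronic energy above the separated molecules at ωB97M-V/def2-TZVP//B3LYP-D3(BJ)/def2-SVP in the gas phase goes with the lower reaction energy between the separate, relaxed molecules of the two sides, in the other one with the higher: the two do not go one way together; in one further pair the barrier differs though the reaction energy does not.

Now to the transition state itself. Bond orders come in at this point, and bond orders are Wiberg bond orders in the IAO basis, at B3LYP-D3(BJ)/def2-SVP. As for the place of the saddle point on the path, the transition state is early in all four members.

Which of the two new bonds has come further? C2-C9 is further along than C8-C7 at the transition state of the bromo member. In the same structure, C2-C9 has covered 49% of the way to its product bond order at the transition state of the bromo member, and C8-C7 has covered 19% of the way to its product bond order. The member with fluorine on C7 can stand beside it: C2-C9 has covered 47% of the way to its product bond order at the transition state of the fluoro member, and C8-C7 has covered 22% of the way to its product bond order. The two forming bonds can also be viewed as a pair. The two forming bonds have made 35% of their change in bond order on average at the transition state of the hydroxymethyl member, and the two forming bonds have made 34% of their change in bond order on average at the transition state of the chloro member.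

How evenly do the two forming bonds change? A synchronicity is available for each member. The optimised structures give a synchronicity of 0.64 at the transition state of the fluoro member and a synchronicity of 0.61 at the transition state of the hydroxymethyl member. For the two remaining members the calculation has a synchronicity of 0.57 at the transition state of the chloro member and a synchronicity of 0.56 at the transition state of the bromo member.

One quantity remains, a distance. It belongs to the bond between the two substituted carbons, C8-C7, the bond with the varied group at one of its ends. In rising order of the length of C8-C7 at the transition state: the fluoro member, 2.50 Å; the hydroxymethyl member, 2.58 Å; the chloro member, 2.63 Å, and the bromo member, 2.64 Å, about the same. Does the C8-C7 distance at the transition state go along with the barrier?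

Among the four members, in every pair that differs in both, the lower barrier in electronic energy above the separated molecules at ωB97M-V/def2-TZVP//B3LYP-D3(BJ)/def2-SVP in the gas phase goes with the longer C8-C7 distance at the transition state.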